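Before any number is asked for, what do the drawn structures alone say? The azide `C[Si](C)(C)[N:6]=[N+:2]=[N-:5]` carries a trimethylsilyl group on N6, while N5 at the other end of the chain carries nothing and N2 sits between them. The alkene `N#C[CH:4]=[CH2:8]` carries a cyano group on C4, and C8 is a plain methylene end. Each partner has one substituted terminus and one bare terminus, so there are two ways to join them.

On the substituted carbon at terminal nitrogen path the new bonds are N6-C8 and N5-C4, and the ring closes to `C[Si](C)(C)[N:6]1[CH2:8][C@H:4](C#N)[N:5]=[N:2]1`. On the substituted carbon at substituted nitrogen path the new bonds are N6-C4 and N5-C8, and the ring closes to `C[Si](C)(C)N1N=NC[C@H]1C#N`. Both products are rings of five atoms, with silyl and cyano groups on neighbouring ring atoms in one and apart in the other. In either case the reacting atoms form a ring of five atoms at the transition state.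

What has to be known? How far has each new bond come at each saddle point? Where does charge sit on the reacting atoms? How high is each barrier from the common starting pair, and does the gap depend on the level of theory?

A word on definitions has to come ahead of the bonds: the charges are IAO charges and the bond orders are of Wiberg's kind, in the IAO basis, at B3LYP-D3(BJ)/def2-SVP. For the path that joins the cyano-bearing carbon to the bare nitrogen, N6-C8 stands at 47% of its change in bond order at the transition state of the substituted carbon at terminal nitrogen path, and N5-C4 stands at 35% of its change in bond order. For the rival path, N6-C4 stands at 37% of its change in bond order at the transition state of the substituted carbon at substituted nitrogen path, and N5-C8 stands at 47% of its change in bond order. As to the place of the saddle points along the way, the transition state is central in both paths.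

Does the silyl-bearing nitrogen feel the change of partner? According to the calculation, the charge on N6 at the transition state of the substituted carbon at terminal nitrogen path, -0.41 e, and that at the transition state of the substituted carbon at substituted nitrogen path, -0.41 e, are about the same. And the bare nitrogen? Here the charge on N5 at the transition state of the substituted carbon at terminal nitrogen path, -0.16 e, is more positive than that at the transition state of the substituted carbon at substituted nitrogen path, -0.19 e. What of the carbons? The first saddle point shows a charge of -0.21 e on C8 at the transition state of the substituted carbon at terminal nitrogen path and a charge of -0.22 e on C4. The second saddle point shows a charge of -0.17 e on C4 at the transition state of the substituted carbon at substituted nitrogen path and a charge of -0.25 e on C8.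

Now the energies, and the convention has to be fixed at this point: energies are given in electronic energy at ωB97M-V/def2-TZVP//B3LYP-D3(BJ)/def2-SVP in the gas phase, unless something else is named, and a barrier is counted from the separated molecules. How high are the two barriers? The computed result is that the barrier in electronic energy above the separated molecules at ωB97M-V/def2-TZVP//B3LYP-D3(BJ)/def2-SVP in the gas phase on the substituted carbon at terminal nitrogen path, 19.8 kcal/mol, and that on the substituted carbon at substituted nitrogen path, 19.5 kcal/mol, are about the same. What does each ring closure give back? On that question, the reaction energy in electronic energy between the separate, relaxed molecules of the two sides at ωB97M-V/def2-TZVP//B3LYP-D3(BJ)/def2-SVP in the gas phase on the substituted carbon at substituted nitrogen path, -21.5 kcal/mol, is lower than that on the substituted carbon at terminal nitrogen path, -19.7 kcal/mol.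

A sceptic then asks what the geometry's own level says about the same two saddle points. There, the barrier in electronic energy above the separated molecules at B3LYP-D3(BJ)/def2-SVP in the gas phase on the substituted carbon at terminal nitrogen path, 14.7 kcal/mol, is higher than that on the substituted carbon at substituted nitrogen path, 13.4 kcal/mol.

What remains is the gap at the level chosen for the energies. In the calculation, the barrier in electronic energy above the separated molecules at ωB97M-V/def2-TZVP//B3LYP-D3(BJ)/def2-SVP in the gas phase of the substituted carbon at substituted nitrogen path and that of the substituted carbon at terminal nitrogen path lie 0.3 kcal/mol apart, which counts as about the same. As for the verdict, the substituted carbon at substituted nitrogen path and the substituted carbon at terminal nitrogen path lie too close to name a winner.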